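In `N#Cc1cccc([C:1](=[S:9])[O:5][c:7]2ccccc2)c1>>N#Cc1cccc([C:1]([S:9][c:7]2ccccc2)=[O:5])c1`, you have to break C7-O5 and make C7-S9. As drawn, from left to right, this step is a 1,3 shift of an aryl group from oxygen to sulfur in O-aryl thiono compounds. What are you starting from? Read the left side of the drawing with me. C1 has three neighbours: S9 through a double bond, O5 through a single bond, and a benzene ring that carries a cyano group meta to C1. And where does O5 lead? To C7, a ring carbon of a phenyl group with no other substituent. You can see that O5 has two neighbours, C1 and C7, whereas S9 is terminal, bonded to C1 alone. Now what sits at C7? Two ring carbons and O5, and no hydrogen. How do the two atoms competing for C7 relate to each other? O5 and S9 share the neighbour C1, which places them two bonds apart. Neither structure has a formal charge on any atom. What is new on the right side? S9 now bears the phenyl group through C7, and C1-S9 drops to a single bond. O5 has become the terminal atom: O5-C1 rises to a double bond, which gives a carbonyl group at C1, and the sulfur links that carbonyl carbon to the phenyl ring. Electronic energies in the gas phase, barriers from the reactant at its lowest located minimum; both levels on geometries from B3LYP-D3(BJ)/def2-SVP. 42.7 kcal/mol at B3LYP-D3(BJ)/def2-SVP, 44.2 kcal/mol at ωB97M-V/def2-TZVP: this step's barrier moves by +1.5 kcal/mol between the two. The class's own record, 253 steps computed alike: a median move of +1.6 kcal/mol, eight of ten from +1.0 kcal/mol to +2.2 kcal/mol: this step lies inside that span. Take what B3LYP-D3(BJ)/def2-SVP gives for the barrier of a next step computed alike, add the class's median, and the result estimates the ωB97M-V/def2-TZVP barrier within an allowance of 0.6 kcal/mol: in eight of ten cases or more a counted step stayed within the allowance. If nothing is added, this step's barrier at B3LYP-D3(BJ)/def2-SVP is 1.5 kcal/mol off the one at ωB97M-V/def2-TZVP; the sum with the median is 44.3 kcal/mol, 0.1 kcal/mol the distance left: within the allowance. This step is itself among the 253 steps counted.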